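`N#C[C:4]1=[C:2](c2ccccc2F)[C@H:8]2O[C@@H:1]1[CH:7]=[CH:3]2>>N#C[c:4]1[c:2](-c2ccccc2F)[cH:8]o[cH:1]1.[CH:3]#[CH:7]`

`N#C[C:4]1=[C:2](C2CCC2)[C@@H:8]2O[C@H:1]1[CH:7]=[CH:3]2>>N#C[c:4]1[c:2](C2CCC2)[cH:8]o[cH:1]1.[CH:3]#[CH:7]`

One class holds both reactions shown: taken from left to right as drawn, either one is a retro-Diels-Alder loss of an alkyne from a 7-oxanorbornadiene to a furan.

The single change between the two reactions is the group on C2: a 2-fluorophenyl group in the 2-fluorophenyl member, a cyclobutyl group in the cyclobutyl member. On the left-hand side of each reaction stands one bicyclic molecule. C1 and C8 are its bridgehead atoms, linked by three bridges: the ring oxygen, the C7-C3 double bond and the C2-C4 double bond. C4 bears the cyano group and is bonded to C1, and C2 is bonded to C8. On the right-hand side stand two molecules: a furan whose ring consists of the oxygen, C8, C2, C4 and C1, and the alkyne made of C3 and C7. C8-C3 and C1-C7 are lost; these are the two bonds that break, and no new pair of atoms is bonded on the right-hand side. In the furan as drawn, C8-C2 and C4-C1 rise to double bonds, and C2-C4 drops to a single bond. C7-C3 rises to a triple bond. The changed group sits on C2 on both sides. C2 is itself an end of C8-C2 and of C2-C4, and it stands next to C8, an end of C8-C3. C2 is two bonds away from C1, an end of C1-C7.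

Reactants and products keep the structures optimised at B3LYP-D3(BJ)/def2-SVP, where their harmonic frequencies are computed as well; a reaction energy is, for both members, the difference between the separate, relaxed molecules of the two sides, left-hand side subtracted from right-hand side; a difference of 1.0 kcal/mol or less is too close to call; above that, the lower reaction energy is the more negative or less positive one; what is compared throughout is the reaction energy at B3LYP-D3(BJ)/def2-SVP in the gas phase; free energy is meant at 298.15 K, with each molecule as an ideal gas at 1 atm; one molecule ends as two in both reactions: translation and rotation are gained at the cost of vibration, a gain of entropy that the free energy counts and the electronic energy does not.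

The 2-fluorophenyl member has a reaction energy of 19.4 kcal/mol in electronic energy, the cyclobutyl member one of 17.1 kcal/mol, so that the cyclobutyl member lies 2.3 kcal/mol lower.

In free energy, 4.1 kcal/mol is computed as the reaction energy of the 2-fluorophenyl member, 2.4 kcal/mol as that of the cyclobutyl member; the cyclobutyl member's reaction energy is the lower of the two, by 1.7 kcal/mol.

The difference, the cyclobutyl member's reaction energy less the 2-fluorophenyl member's, is what a formal exchange would cost or give: the cyclobutyl member's reaction forwards together with the 2-fluorophenyl member's backwards.

The shifts from electronic energy to free energy are -15.3 kcal/mol (the 2-fluorophenyl member) and -14.7 kcal/mol (the cyclobutyl member); the difference reads -2.3 kcal/mol in electronic energy and -1.7 kcal/mol in free energy and so changes by 0.6 kcal/mol.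

The count for this class covers 202 pairs built from 157 reactions: the median sizes are 15.3 kcal/mol for the shift of a reaction energy and 0.3 kcal/mol for the change of a difference; in eight pairs out of ten the change stays at 1.3 kcal/mol or less; of 108 pairs with a lower member in electronic energy, that member is still the lower in free energy in 94, the other one in none, and the call is too close in 14; that count includes this pair.

If a further pair from the class is to be judged, the difference in free energy can be put equal to the one in electronic energy, a rule that is off by 1.3 kcal/mol or less eight times out of ten; the lower member stays the lower in 94 of 108 pairs that can be ranked; for a single reaction energy the median shift is 15.3 kcal/mol, two times the difference's 0.3 kcal/mol or more; the counts compare one setting with the other and give no verdict on the harmonic treatment.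

In this pair the difference changes by 0.6 kcal/mol, within the rule's 1.3 kcal/mol; the cyclobutyl member stays the lower member, in electronic energy and in free energy.

How often such an estimate holds was counted on some computed cases of the class; for further cases it may hold less often.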